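What sits on the reacting atoms? In `[CH:2]#[N+:3][O-:6]` the three atoms C2, N3 and O6 lie in a row; C2 bears one hydrogen, N3 a formal positive charge and O6 a formal negative charge. In `N#CCOC(=O)[CH:8]=[CH2:4]` the double bond joins C8 and C4. C8 bears the ester group, whose oxygen leads on through a methylene group to a cyano group, and C4 is a methylene end.

Which bonds must change to reach `N#CCOC(=O)[C@@H:8]1[CH:2]=[N:3][O:6][CH2:4]1`? C2-C8 forms and O6-C4 forms. The triple bond C2-N3 drops to a double bond, and C8-C4 drops to a single bond. The product holds a ring of five atoms, with the ester group on the ring carbon next to C2. At the transition state the reacting atoms form a ring of five atoms, and the ester carbonyl group is s-cis to the reacting double bond.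

How high would one put the climb from the structures alone? The forecaster reasoned that the ester group, conjugated with the double bond, would strengthen the interplay with the filled orbital of the three-atom partner. The cyano group was thought to be remote and to add only some further pull. The forecaster mistakenly argued that an ester ending up on the carbon bound to C2 would give away some helpful polarization, though this orientation in fact pairs the nucleophilic O6 with the electrophilic C4; on that mistaken premise the barrier was expected to be low but above the lowest conceivable.

And the energy set free? The forecaster reasoned that two pi bonds would be traded for two sigma bonds in an unstrained ring, so a strong release was expected. It thought that the lost conjugation of the ester and the weak nitrogen-oxygen bond of the ring would take some of that back.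

Now an energy is needed, and with it a convention: the level is ωB97M-V/def2-TZVP//B3LYP-D3(BJ)/def2-SVP in the gas phase and the energies are given in electronic energy, unless something else is named; a barrier is counted from the separated molecules.

On that footing the saddle point stands at a barrier of 11.6 kcal/mol in electronic energy above the separated molecules at ωB97M-V/def2-TZVP//B3LYP-D3(BJ)/def2-SVP in the gas phase. The blind forecast of 10.5 kcal/mol for the barrier in electronic energy above the separated molecules at ωB97M-V/def2-TZVP//B3LYP-D3(BJ)/def2-SVP in the gas phase lies 1.1 kcal/mol under the calculated value and counts as a hit. As for the energy of the whole step, the blind forecast of -42.0 kcal/mol for the reaction energy in electronic energy between the separate, relaxed molecules of the two sides at ωB97M-V/def2-TZVP//B3LYP-D3(BJ)/def2-SVP in the gas phase lies 3.3 kcal/mol over the calculated value.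

What does the same saddle point cost in other kinds of energy? With the vibrations in their ground state, going from electronic energy to electronic energy with zero-point energy at B3LYP-D3(BJ)/def2-SVP in the gas phase raises the barrier, counted from the separated molecules, by 1.5 kcal/mol. One kind further, going from electronic energy to enthalpy at B3LYP-D3(BJ)/def2-SVP in the gas phase moves the barrier, counted from the separated molecules, by 0.4 kcal/mol, which counts as about the same.

The free energy of activation is the difference in free energy between the saddle point and the chosen starting point, enthalpy and entropy both counted at a stated temperature and standard state.

For this quantity, going from electronic energy to free energy (harmonic, 1 atm) at B3LYP-D3(BJ)/def2-SVP in the gas phase raises the barrier, counted from the separated molecules, by 12.5 kcal/mol. Treating the low modes after Grimme and changing the standard state, the computed result is a barrier of 22.7 kcal/mol in free energy (low modes after Grimme, 1 M) above the separated molecules at ωB97M-V/def2-TZVP//B3LYP-D3(BJ)/def2-SVP in the gas phase.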